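Question: how does the computed barrier of the addition of `C[N:7]=[O:3]` to `[CH2:4]=[CH:8][C:2](=[CH2:9])C(F)(F)F` depend on the level at which the energy is evaluated?

At the saddle point the reacting atoms C9, C2, C8, C4, O3 and N7 form a ring of six, in the endo arrangement. The labelled reaction is `FC(F)(F)[C:2]([CH:8]=[CH2:4])=[CH2:9].C[N:7]=[O:3]>>C[N:7]1[CH2:9][C:2](C(F)(F)F)=[CH:8][CH2:4][O:3]1`. Two new bonds close this ring: C9-N7 forms and C4-O3 forms. Inside the carbon chain, C9-C2 drops to a single bond, C8-C4 drops to a single bond, and C2-C8 rises to a double bond. N7-O3 drops to a single bond as well. C2 carries the trifluoromethyl group and N7 carries a methyl group.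

The saddle point and the minima on both sides were optimised at B3LYP-D3(BJ)/def2-SVP in the gas phase; every other level enters as a single point on those structures. What does each change of level do to the barrier, and what does the dispersion term contribute?

As to the convention, barriers are counted from the separated molecules; unless something else is named they are given in electronic energy, in the gas phase, at B3LYP-D3(BJ)/def2-SVP.

Take the dispersion term to begin with: at B3LYP-D3(BJ)/def2-SVP, in electronic energy, the D3(BJ) dispersion term lowers the barrier, counted from the separated molecules, by 6.3 kcal/mol. Now keep the dispersion correction and exchange the basis set: going from B3LYP-D3(BJ)/def2-SVP to B3LYP-D3(BJ)/6-31G(d)//B3LYP-D3(BJ)/def2-SVP, in electronic energy in the gas phase, moves the barrier, counted from the separated molecules, by 0.3 kcal/mol, which counts as about the same. With the other basis set of this series, going from B3LYP-D3(BJ)/def2-SVP to B3LYP-D3(BJ)/def2-TZVP//B3LYP-D3(BJ)/def2-SVP, in electronic energy in the gas phase, raises the barrier, counted from the separated molecules, by 4.6 kcal/mol. Next comes the second family of levels, where going from B3LYP-D3(BJ)/def2-SVP to ωB97X-D/def2-SVP//B3LYP-D3(BJ)/def2-SVP, in electronic energy in the gas phase, raises the barrier, counted from the separated molecules, by 4.8 kcal/mol. For the remaining level, going from B3LYP-D3(BJ)/def2-SVP to ωB97X-D/def2-TZVP//B3LYP-D3(BJ)/def2-SVP, in electronic energy in the gas phase, raises the barrier, counted from the separated molecules, by 8.8 kcal/mol.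

How high, then, is the barrier itself in each case? The answer for this one saddle point is that with the saddle point and the minima on both sides kept as optimised at B3LYP-D3(BJ)/def2-SVP, the barrier in electronic energy above the separated molecules in the gas phase comes to 0.8 kcal/mol at B3LYP-D3(BJ)/def2-SVP, 7.1 kcal/mol at B3LYP/def2-SVP, 1.1 kcal/mol at B3LYP-D3(BJ)/6-31G(d), 5.4 kcal/mol at B3LYP-D3(BJ)/def2-TZVP, 5.6 kcal/mol at ωB97X-D/def2-SVP and 9.6 kcal/mol at ωB97X-D/def2-TZVP.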